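Bonds to make and break in `Fc1cccc([C:4]2=[CH:6][CH:9]=[CH:8][C@H:3]2[SiH3:1])c1>>Fc1cccc([C:4]2=[CH:3][C@H:8]([SiH3:1])[CH:9]=[CH:6]2)c1`: Si1-C8 forms and Si1-C3 breaks. That is all that happens at silicon; the other four changes lie in the carbon frame of the ring.

Walking round that ring as drawn, it is five-membered: C3, C4, C6, C9, C8, and back to C3. In the reactant, C3 is the one saturated ring carbon, carrying the silyl group and one hydrogen, and the drawing marks it as a stereocentre. C4 carries the meta-fluorophenyl group. C6-C4 and C8-C9 are the double bonds, with the single bond C9-C6 between them, so the reactant ring is a diene.

In the product, the silyl group stands on C8, which also carries one hydrogen and is now the saturated ring carbon and the stereocentre. C3 and C8 are ring neighbours, so silicon ends up on the next carbon along.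

Now the double bonds. There are two in the ring on each side, but they stand in new places. C3-C4 rises to a double bond and C6-C4 drops to a single bond, so C4 keeps one double bond with a new partner. C9-C6 rises to a double bond and C8-C9 drops to a single bond, so C9 also keeps one double bond with a new partner. C6 has one double bond on each side too, to C4 in the reactant and to C9 in the product. C8 holds a double bond in the reactant and silicon in the product; C3 holds silicon in the reactant and a double bond in the product.

The fluorophenyl group stays on C4 throughout. Every atom of the reactant is in the product: one molecule, nothing lost, and neither side bears a formal charge.

So the job is to carry Si1 from C3 to C8. How high is the barrier for that, and how far does it differ from one setting to another?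

Energies are electronic, at B3LYP-D3(BJ)/def2-SVP; the barrier is counted from the minimum at the reactant end of the path; each number in a solvent rests on single points at the gas-phase geometries and is set against the gas phase; 0.5 kcal/mol or less counts as about the same. The calculation gives the passage of Si1 from C3 to C8 a barrier of 14.6 kcal/mol in the gas phase. Acetonitrile lowers the barrier by 0.2 kcal/mol in the conductor-like model and lowers it by 0.2 kcal/mol in SMD: both count as about the same as in the gas phase. Toluene lowers the barrier by 0.1 kcal/mol in the conductor-like model and lowers it by 0.1 kcal/mol in SMD: both count as about the same as in the gas phase. Acetonitrile and toluene leave the barrier about where the other does, 0.1 kcal/mol apart, both in the conductor-like model. The charges are IAO charges. The labelled atoms are, as drawn, Si1 and the ring carbons C3, C4, C6, C8 and C9: Si1-C8 forms, Si1-C3 breaks, C3-C4 and C9-C6 rise to double bonds, and C8-C9 and C6-C4 drop to single bonds. The labelled atoms bear about as much charge, whatever its sign, at the transition state as at the reactant end of the path. In every 100 steps computed alike whose labelled atoms bear about as much charge, signs aside, at the transition state, acetonitrile in the conductor-like model lowers the barrier in 51, raises it in 16 and leaves it about the same in 33: this step belongs to the 33 with about the same barrier; in SMD acetonitrile leaves this step's barrier about the same.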